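`C[C:1](C)([CH:8]=O)[C@@H:9](O)[CH2:2]O`

The ring in which the bonds change at the saddle point holds four atoms, C1, C8, C2 and C9, and the drawn reaction shows where they sit: `C[C:1](C)([CH:8]=O)[C@@H:9](O)[CH2:2]O>>C[C:1](C)=[CH:9]O.O=[CH:8][CH2:2]O`. In the reactant, C1 carries two methyl groups, the aldehyde carbon C8 and the carbinol carbon C9. C9 carries a hydroxyl group and C2, the carbon of the hydroxymethyl end. Reading across to the products, C2-C8 forms as a new bond, while C1-C8 breaks and C9-C2 breaks. C1-C9 rises to a double bond. C8 keeps its aldehyde oxygen and C9 keeps its hydroxyl group. One molecule ends as two: the enol `CC(C)=CO` and the hydroxy aldehyde `O=CCO`.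

As someone who plans reactions, I have two plain questions. How high is the barrier for this step, and how far does that number differ from one level of theory to another? The saddle point and the minima on both sides were optimised at B3LYP-D3(BJ)/def2-SVP in the gas phase, and each other level is a single point on those geometries. Unless something else is named, an energy here is an electronic energy at B3LYP-D3(BJ)/def2-SVP in the gas phase, and a barrier is counted from the minimum at the reactant end of the path.

For this step, the calculation gives a barrier of 71.6 kcal/mol in electronic energy above the minimum at the reactant end of the path at B3LYP-D3(BJ)/def2-SVP in the gas phase. For the whole step there is a reaction energy in electronic energy between the minima at the two ends of the path at B3LYP-D3(BJ)/def2-SVP in the gas phase that comes to 8.4 kcal/mol.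

Next comes the level that leaves off the dispersion term. The same step then has a barrier of 71.2 kcal/mol in electronic energy above the minimum at the reactant end of the path at B3LYP/def2-SVP//B3LYP-D3(BJ)/def2-SVP in the gas phase. Across the step stands a reaction energy in electronic energy between the minima at the two ends of the path at B3LYP/def2-SVP//B3LYP-D3(BJ)/def2-SVP in the gas phase that comes to 7.3 kcal/mol. At B3LYP-D3(BJ)/def2-SVP, in electronic energy, the D3(BJ) dispersion term moves the barrier, counted from the minimum at the reactant end of the path, by 0.3 kcal/mol, which counts as about the same.

One single point on the same geometries remains, and it changes both the method and the basis set. Here the step has a barrier of 75.4 kcal/mol in electronic energy above the minimum at the reactant end of the path at ωB97M-V/def2-TZVP//B3LYP-D3(BJ)/def2-SVP in the gas phase. Across the step stands a reaction energy in electronic energy between the minima at the two ends of the path at ωB97M-V/def2-TZVP//B3LYP-D3(BJ)/def2-SVP in the gas phase that comes to 11.5 kcal/mol. Going from B3LYP-D3(BJ)/def2-SVP to ωB97M-V/def2-TZVP//B3LYP-D3(BJ)/def2-SVP, in electronic energy in the gas phase, raises the barrier, counted from the minimum at the reactant end of the path, by 3.9 kcal/mol.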